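Which bonds must be made and broken in `[BH3-:1][NH3+:6].CC(C)[N:4]=[C:3](C)C>>[BH2:1][NH2:6].CC(C)[NH:4][CH:3](C)C`, and how high is the barrier of this step?

The step drawn here, read from left to right, is a transfer of two hydrogens from an amine borane to an imine.

H6-N4 and H1-C3 have to be made; H6-N6 and B1-H1 have to be broken. The amine borane `[BH3-:1][NH3+:6]` has a single bond between B1 and N6. B1 carries three hydrogens, H1 among them, and a formal minus charge; N6 carries three hydrogens, H6 among them, and a formal plus charge. The imine `C[C:3](C)=[N:4]C(C)C` has its double bond between C3 and N4. C3 carries two methyl groups, and N4 carries an isopropyl group. C3-N4 drops to a single bond. In the amine `CC(C)[NH:4][CH:3](C)C`, N4 bears the former H6 and two isopropyl groups, one of them built on C3, which now bears the former H1 and two methyl groups. In `[BH2:1][NH2:6]`, B1 and N6 each bear two hydrogens, with no formal charge on either.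

Both barriers count from the separated molecules, at B3LYP-D3(BJ)/def2-SVP, with geometries and harmonic frequencies of that level, as ideal gases at 298.15 K and 1 atm each; in this class two molecules meet at the saddle point. A Gibbs free energy of activation adds to the electronic barrier the changes in zero-point energy, thermal enthalpy and, times minus the temperature, entropy. In free energy the barrier of this step reads 16.4 kcal/mol, in electronic energy 4.6 kcal/mol: they differ by the correction, +11.8 kcal/mol. By itself the entropy term is +14.2 kcal/mol: two molecules that moved freely are one unit at the saddle point, and that motion is now vibration. 84 of this class's steps give a median correction of +10.3 kcal/mol; their middle four fifths span +9.1 kcal/mol to +11.7 kcal/mol; the step told here lies over that range. The rule to carry over: electronic barrier plus 10.3 kcal/mol gives the barrier in free energy, within 1.4 kcal/mol for at least four in five counted steps. Tried on this step: 4.6 kcal/mol and 10.3 kcal/mol add up to 14.9 kcal/mol; the calculation gives 16.4 kcal/mol: 1.5 kcal/mol off, outside the margin. This step's electronic barrier is better taken from ωB97M-V/def2-TZVP, which on the same geometries gives 11.8 kcal/mol.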